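The bonds to be made in `CCC/[C:9](C)=[S+:5]/[O-:4].FC(F)(F)OC[C:8]#[CH:7]>>CCC[C@:9]1(C)[S:5][O:4][C:8](COC(F)(F)F)=[CH:7]1` are C9-C7 and O4-C8, while C9-S5 drops to a single bond and C7-C8 drops from a triple to a double bond. The step drawn here, read from left to right, is a 1,3-dipolar cycloaddition of a sulfine (a thiocarbonyl oxide) to an alkyne. The sulfine `CCC/[C:9](C)=[S+:5]/[O-:4]` contains an open chain of three atoms: C9, S5 and O4. C9 carries a methyl group and a propyl group and is double-bonded to S5. S5 is the central atom of the chain and bears a formal positive charge, and the terminal oxygen O4 bears a formal negative charge. The two ends of this chain, C9 and O4, are the atoms that take up new bonds. The alkyne `FC(F)(F)OC[C:8]#[CH:7]` has a terminal triple bond: C7 bears one hydrogen, and C8 bears a methylene group, whose oxygen holds the trifluoromethyl group. These substituent atoms of the alkyne take part in none of the bond changes. The pairing as drawn joins the sulfine carbon C9 to the hydrogen-bearing alkyne carbon C7, and the sulfine oxygen O4 to the substituted alkyne carbon C8. S5-O4 is drawn as a single bond on both sides of the arrow, and the drawing shows no bond broken outright. At the saddle point the reacting atoms C9, S5, O4, C8 and C7 form a ring of five atoms. What is new in the product `CCC[C@:9]1(C)[S:5][O:4][C:8](COC(F)(F)F)=[CH:7]1` is a neutral five-membered ring containing one sulfur and one oxygen atom side by side. C9 now bears its methyl and propyl groups, S5 and C7, and is a stereocentre as drawn. The formal charges on S5 and O4 are gone. C8 keeps its methylene group and C7 its hydrogen, and the two ring carbons stand joined by the double bond.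
B3LYP-D3(BJ)/def2-SVP for energies, geometries and harmonic frequencies alike, ideal gases at 298.15 K and 1 atm each; in this class two molecules meet at the saddle point, and barriers count from the separated molecules. The Gibbs free energy of activation is the electronic barrier plus the changes in zero-point energy and thermal enthalpy, plus the entropy term, which is minus the temperature times the change in entropy. A correction of +14.1 kcal/mol leads from 10.6 kcal/mol in electronic energy to 24.7 kcal/mol in free energy. Two molecules become one unit at the saddle point, so free motion turns into vibration: the entropy term alone comes to +13.8 kcal/mol. 615 reactions counted for the class: a median correction of +13.8 kcal/mol, four in five between +12.6 kcal/mol and +15.3 kcal/mol; here it lies inside that range. For a further reaction of the class: its electronic barrier plus 13.8 kcal/mol, margin 1.5 kcal/mol: enough in at least four of five counted reactions. This reaction's own sum, 24.4 kcal/mol, misses the computed 24.7 kcal/mol by 0.3 kcal/mol: inside the margin. Oxidised sulfur needs a larger basis than def2-SVP. With the geometries unchanged, a better level, ωB97M-V/def2-TZVP, gives this step an electronic barrier of 20.7 kcal/mol.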